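The starting structure `C[C:2](/[C:5](N)=[N:4]\N)=[CH:8]\N` is an open chain of four reacting atoms: N4, C5, C2 and C8. C2 carries a methyl group. C5 carries an amino group, N4 carries another, and C8 carries a third beside its one hydrogen. C5 is drawn with a double bond to N4, and C2 with a double bond to C8; the link from C5 to C2 is drawn single.

What has to happen to reach `C[C:2]1=[C:5](N)[N:4](N)[C@@H:8]1N`? The two chain ends must meet, so C8-N4 forms. Along the chain, C2-C8 drops to a single bond, C5-C2 rises to a double bond, and C5-N4 drops to a single bond. At the saddle point the reacting atoms form a ring of four atoms. C8 becomes a stereocentre in the product, bonded to N4, C2, its amino group and its hydrogen.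

How are the energies of this step counted? The saddle point and the minima on both sides of it were optimised at B3LYP-D3(BJ)/def2-SVP, and every other level is a single point on those geometries. In what comes next, barriers are counted from the minimum at the reactant end of the path; unless something else is named they are given in electronic energy, in the gas phase, at B3LYP-D3(BJ)/def2-SVP.

How high is the climb to the saddle point, and how much does the number move from one level to another? The calculation finds that on the geometries optimised at B3LYP-D3(BJ)/def2-SVP, the saddle point's and those of the minima on both sides, the barrier in electronic energy above the minimum at the reactant end of the path in the gas phase comes to 45.3 kcal/mol at B3LYP/def2-SVP, 48.9 kcal/mol at M06-2X/def2-TZVP, 47.6 kcal/mol at ωB97M-V/def2-TZVP and 45.0 kcal/mol at B3LYP-D3(BJ)/def2-SVP.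

What does the dispersion term do within the one functional? Here at B3LYP-D3(BJ)/def2-SVP, in electronic energy, the D3(BJ) dispersion term moves the barrier, counted from the minimum at the reactant end of the path, by 0.3 kcal/mol, which counts as about the same.

Where does the product end lie against the reactant end? At the geometry's own level the calculation gives a reaction energy of 20.5 kcal/mol in electronic energy between the minima at the two ends of the path at B3LYP-D3(BJ)/def2-SVP in the gas phase. The same functional taken by itself gives a reaction energy of 20.0 kcal/mol in electronic energy between the minima at the two ends of the path at B3LYP/def2-SVP//B3LYP-D3(BJ)/def2-SVP in the gas phase. The next functional gives a reaction energy of 19.1 kcal/mol in electronic energy between the minima at the two ends of the path at M06-2X/def2-TZVP//B3LYP-D3(BJ)/def2-SVP in the gas phase. The remaining one gives a reaction energy of 18.2 kcal/mol in electronic energy between the minima at the two ends of the path at ωB97M-V/def2-TZVP//B3LYP-D3(BJ)/def2-SVP in the gas phase.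

What are the shifts of the barrier against the geometry's own level? For the one functional, going from B3LYP-D3(BJ)/def2-SVP to M06-2X/def2-TZVP//B3LYP-D3(BJ)/def2-SVP, in electronic energy in the gas phase, raises the barrier, counted from the minimum at the reactant end of the path, by 3.9 kcal/mol. For the other, going from B3LYP-D3(BJ)/def2-SVP to ωB97M-V/def2-TZVP//B3LYP-D3(BJ)/def2-SVP, in electronic energy in the gas phase, raises the barrier, counted from the minimum at the reactant end of the path, by 2.7 kcal/mol.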